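The forecaster could see the structures, the list of bonds that change, the level, the medium and the question asked, and could see no number from the calculation. The drawing is all a chemist has at this stage: `[BH3-:5][NH3+:7].COC/[CH:1]=[N:2]/c1ccccc1>>[BH2:5][NH2:7].COC[CH2:1][NH:2]c1ccccc1`. The step drawn here, read from left to right, is a transfer of two hydrogens from an amine borane to an imine. Partner A is `[BH3-:5][NH3+:7]`, which bears B5, H5, N7 and H7, and partner B is `COC/[CH:1]=[N:2]/c1ccccc1`, which bears C1 and N2.

Read the labels from left to right. B5 carries H5 and is bonded to N7, and N7 carries H7. In the imine, C1 is double-bonded to N2, N2 carries the phenyl ring, and C1 carries the methoxymethyl group. Two bonds form, H7-N2 and H5-C1. Two bonds break, H7-N7 and B5-H5. C1-N2 drops to a single bond. Both hydrogens leave partner A and land on partner B.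

From these structures one would expect H5 to go to C1 as a hydride and H7 to go to N2 as a proton. The forecaster argued that the boron-hydrogen bond should give up its hydrogen readily because it was already polarized. The forecaster thought the phenyl group on N2 should help the imine take a hydride at carbon. The forecaster reasoned that the methoxymethyl group on C1 should not impede the approach. The forecaster reasoned that the gain in the boron-nitrogen bond should make the step give off a good deal of energy. From that release of energy the forecaster inferred a figure for the barrier. The forecaster concluded that the transition state should be early because the step should give off energy. At that point B5-H5 should be stretched and only partly broken, and H5-C1 should still be long.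

Now to the calculation. Barriers are counted from the separated molecules; unless something else is named they are given in electronic energy, in the gas phase, at ωB97M-V/def2-TZVP//B3LYP-D3(BJ)/def2-SVP. For the step as a whole it gives a reaction energy in electronic energy between the separate, relaxed molecules of the two sides at ωB97M-V/def2-TZVP//B3LYP-D3(BJ)/def2-SVP in the gas phase that comes to -33.2 kcal/mol. For the climb to the transition state there is a barrier in electronic energy above the separated molecules at ωB97M-V/def2-TZVP//B3LYP-D3(BJ)/def2-SVP in the gas phase that comes to 10.0 kcal/mol. The blind forecast of 22.0 kcal/mol for the barrier in electronic energy above the separated molecules at ωB97M-V/def2-TZVP//B3LYP-D3(BJ)/def2-SVP in the gas phase was 12.0 kcal/mol too high.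

What goes into that climb? Bending the partners into their transition-state shapes is the price, and the electronic distortion energy of partner B at B3LYP-D3(BJ)/def2-SVP in the gas phase, 9.8 kcal/mol, is smaller than that of partner A, 23.1 kcal/mol. Against that price stands an electronic interaction energy of -31.6 kcal/mol between the two distorted partners at the transition state at B3LYP-D3(BJ)/def2-SVP in the gas phase. On the orbitals, the gap from the HOMO of partner A to the LUMO of partner B at B3LYP-D3(BJ)/def2-SVP, 6.1 eV, is smaller than the gap from the HOMO of partner B to the LUMO of partner A at B3LYP-D3(BJ)/def2-SVP, 6.5 eV.

Now the bonds around H5, the hydrogen that changes sides between boron and carbon. On the boron side the path opens with B5-H5 measuring 1.23 Å at the reactant end of the path, and the transition state has B5-H5 measuring 1.37 Å at the transition state. The forecast of 1.35 Å for B5-H5 was 0.02 Å too short, which counts as a hit. On the carbon side the path ends with H5-C1 measuring 1.11 Å at the product end of the path, and the transition state has H5-C1 measuring 1.45 Å at the transition state. The forecast of 1.50 Å for H5-C1 was 0.05 Å too long, which counts as a hit.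

What about the second hydrogen, H7, caught between the two nitrogens? The optimised structure has H7-N7 measuring 1.19 Å and H7-N2 measuring 1.42 Å.

Lengths alone leave open how far each bond has travelled at the top of the climb, so bond orders come next. The bond orders are of Wiberg's kind, in the IAO basis and the charges are IAO charges, at B3LYP-D3(BJ)/def2-SVP. Around the two hydrogens, the bond order of H7-N7 at the transition state, 0.56, and that of B5-H5, 0.54, are about the same, and the bond order of H7-N2 at the transition state, 0.34, and that of H5-C1, 0.39, are about the same. For H5, B5-H5 has covered 44% of the way to its product bond order at the transition state, and H5-C1 has covered 42% of the way to its product bond order. For H7, H7-N7 has covered 30% of the way to its product bond order, and H7-N2 has covered 30% of the way to its product bond order. How much charge has crossed between the molecules at that point? Partner A has given up 0.17 e of charge at the transition state, and partner B has taken up 0.17 e of charge at the transition state. Over all four bonds, on average the four forming and breaking bonds stand at 36% of their change in bond order at the transition state, and the structure has a synchronicity of 0.88 at the transition state. Along the path the bonds change in one stage. The blind forecast that the transition state would be early holds: the saddle point is early.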